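In `C1CC1C([C@@H](N1C(S/C(=C\c2c(Br)cc(OC)c([c:7]2)OC[CH:2]=[CH2:5])C1=O)=O)c1ccccc1F)=O>>c1(ccccc1[C@H](N1C(=O)/C(SC1=O)=C/c1[c:7]2c(OC[CH:2][CH2:5]2)c(cc1Br)OC)C(C1CC1)=O)F`, C7 is the radical carbon of a benzene ring. One ring neighbour of C7 carries the allyloxy group, whose alkene carbons are C2 and the terminal methylene carbon C5. The other neighbour carries the exocyclic alkene joined to the thiazolidinedione ring. A bromine and a methoxy group stand further round the benzene ring. Read left to right, the step is a six-membered ring closure by an aryl radical on an allyl group. The new bond C5-C7 forms, and C5-C2 falls to a single bond, which leaves the radical on C2.

The forecaster reasoned that a very reactive aryl radical should add readily to the terminal carbon C5. Trading an alkene pi bond for a new carbon-carbon bond was expected to be strongly exothermic. The forecaster argued that the tether would add a penalty, since the link through oxygen would have to bend for C5 to reach C7. It reasoned that the allyl chain would also have to leave its preferred arrangement. The forecaster expected this penalty to lift the barrier above that of an untethered addition. Because the step should be strongly downhill, the transition state should be early, with a long C5-C7 bond. The ring constraint was expected to shorten that bond only slightly.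

In the calculation, the alkene has a C5-C2 length of 1.32 Å at the reactant end of the path. How long are the two bonds at the transition state? The optimised structure there has C5-C7 measuring 2.35 Å at the saddle point and C5-C2 measuring 1.34 Å at the saddle. The forecast of 2.30 Å for C5-C7 turned out 0.05 Å too short. Next come C5-C7 measuring 1.51 Å at the path's product end and C5-C2 measuring 1.49 Å at the end of the path.

What remains is the height of the step. The neural network potential OrbMol v2 yielded both energies and geometries. Barriers start from the minimum at the start of the path, in gas-phase electronic energy. The computation gives a barrier of 5.9 kcal/mol. The blind forecast of 8.0 kcal/mol for the barrier proved 2.1 kcal/mol too high. For the step as a whole, the computed balance is a reaction energy of -36.7 kcal/mol, from start to end of the path. One starting conformer lies behind the barrier. The potential approximates ωB97M-V/def2-TZVPD.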